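Take the drawing and look at what the reacting atoms carry: `c1ccc([C:10]2=[C:3](C3CCC3)[C:5](=[O:6])[C:8](=[O:9])[O:7]2)cc1>>[O+:9]#[C-:8].c1ccc([C:10](=[O:7])[C:3](C2CCC2)=[C:5]=[O:6])cc1`. On C10 you find a phenyl group. On its neighbour C3 sits a cyclobutyl group, a ring of four carbons. C5 bears the oxygen O6 and C8 bears the oxygen O9, each as a carbonyl group, and neither of these two carbons carries a hydrogen or any carbon group of its own. As drawn, from left to right, this step is a loss of carbon monoxide from a furan-2,3-dione to an alpha-oxoketene.

What does the reactant look like as a whole? `[O:9]=[C:8]1[O:7][C:10](c2ccccc2)=[C:3](C2CCC2)[C:5]1=[O:6]` is one five-membered ring of four carbons and one oxygen. Walk round it and you meet O7, C8, C5, C3 and C10, and then you are back at O7. The double bond of the ring lies between C3 and C10, and the two carbonyl carbons are bonded to each other through C8-C5.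

Which bonds must go? Two bonds break, O7-C8 and C8-C5, and no bond forms between atoms that were apart. Both of the breaking bonds meet at C8. They are the two ring bonds of that carbon. What stands next to them? O7 is bonded to C10, the carbon with the phenyl group, and C5 is bonded to C3, the carbon with the cyclobutyl group.

What becomes of C8? It leaves the ring with O9 as carbon monoxide, `[C-:8]#[O+:9]`. C8-O9 is drawn double in the ring and triple in the small product, with a formal plus charge on O9 and a formal minus charge on C8.

And what becomes of the ring atoms that remain? They open into a chain, `[O:6]=[C:5]=[C:3]([C:10](=[O:7])c1ccccc1)C1CCC1`. O7-C10 rises to a double bond, and O7 is now a carbonyl oxygen on the carbon with the phenyl group. C3-C10 drops to a single bond. C5-C3 rises to a double bond. C5-O6 is drawn double on both sides, and C3, C5 and O6 now stand in a row joined by double bonds, the ketene end of the chain. The phenyl group stays on C10 and the cyclobutyl group stays on C3.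

How far a bond has come means the share that it has made of its change in Wiberg bond order between the path's two ends; energies are electronic, at B3LYP-D3(BJ)/def2-SVP, in the gas phase, counted from the minimum at the reactant end of the path. The barrier comes to 34.2 kcal/mol, the reaction energy to +24.1 kcal/mol. The saddle point in numbers: O7-C8 2.11 Å (bond order 0.22) and C8-C5 2.13 Å (bond order 0.32). The 158 steps of its class, computed alike, have a median of 69% for how far the two breaking bonds have come at the saddle point, and eight of ten lie between 65% and 74%; here it is 71% on the mean: this step lies inside that span. Cut in two at their median reaction energy, +18.8 kcal/mol, these steps part so: the less uphill half has its saddle points at a median of 67%, the other half at 72%: in this class the bonds have come less far at the saddle points of the less uphill steps; this step is of the more uphill half. Three classes, computed alike and ordered by their median reaction energies, each with that median and, behind it, the median of how far the bonds have come at its saddle points: 149 steps of the kind a 1,3-dipolar cycloaddition of a nitrile imine to an alkyne: -107.9 kcal/mol, 15%; 209 steps of the kind a four-electron ring opening of a 2H-oxete: -27.6 kcal/mol, 48%; this step's own class, 158 steps: +18.8 kcal/mol, 69%. Of every 100 steps of this step's class 78 have the bond in O7-C8's place further along at the saddle point, 0 the one in C8-C5's place, and in 22 the two are level or no call can be made; in this step O7-C8 is the further along. In this step's class the bonds have come within 5 points of the class's median in eight of ten or more of the steps: so much to allow for on a next step of the class; less far the less uphill that next step is. With the geometries unchanged, a better level, ωB97M-V/def2-TZVP, gives this step a reaction energy of +16.0 kcal/mol. At ωB97M-V/def2-TZVP the median reaction energy for this step's class would be about +12 kcal/mol in place of +18.8 kcal/mol.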